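Look at the two molecules before you think about any energy. The diene is `Cl[C:8]1=[CH:3]C[CH:1]=[CH:7]1`, a five-membered ring with chlorine on C8; the ends that react are C3, next to the chlorinated carbon, and C1. The partner is `[CH2:6]=[CH:2]C=O`, whose aldehyde group sits on C2, while C6 is a plain methylene end. Which bonds are made? C3-C2 forms and C1-C6 forms, so a second ring closes and you arrive at the bicyclic `O=C[C@H]1C[C@@H]2C=C(Cl)[C@H]1C2`. At the saddle point the reacting atoms make a ring of six, in the exo shape, with the aldehyde's carbonyl group s-cis to the reacting double bond beside it.

What would you say about the energies from the drawing alone? The forecaster reasoned that two pi bonds are traded for two sigma bonds, so the reaction should release a great deal of energy. It mistakenly thought that the bicyclic skeleton would be a comfortable one, when it is in fact a strained norbornene. The forecaster judged that chlorine would hardly change the diene's demand. It reasoned that the aldehyde group should speed the reaction relative to a plain alkene. The exo approach was expected to cost slightly more than the alternative.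

Now the convention: what follows is electronic energy at ωB97M-V/def2-TZVP on geometries from B3LYP-D3(BJ)/def2-SVP in the gas phase wherever nothing else is named, with each barrier counted from the separated molecules. For this saddle point the calculation finds a 13.1 kcal/mol barrier in electronic energy above the separated molecules at ωB97M-V/def2-TZVP//B3LYP-D3(BJ)/def2-SVP in the gas phase. On the climb, the blind forecast of 13.5 kcal/mol for the barrier in electronic energy above the separated molecules at ωB97M-V/def2-TZVP//B3LYP-D3(BJ)/def2-SVP in the gas phase was 0.4 kcal/mol too high, which counts as a hit. The product side comes out with a -29.9 kcal/mol reaction energy in electronic energy between the separate, relaxed molecules of the two sides at ωB97M-V/def2-TZVP//B3LYP-D3(BJ)/def2-SVP in the gas phase. The blind forecast of -34.0 kcal/mol for the reaction energy in electronic energy between the separate, relaxed molecules of the two sides at ωB97M-V/def2-TZVP//B3LYP-D3(BJ)/def2-SVP in the gas phase was 4.1 kcal/mol too low.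

Is that number the barrier, full stop? It is one of several, so walk with me through the kinds of energy. With zero-point energy you have a 15.4 kcal/mol barrier in electronic energy with zero-point energy above the separated molecules at ωB97M-V/def2-TZVP//B3LYP-D3(BJ)/def2-SVP in the gas phase. Next comes a 14.4 kcal/mol barrier in enthalpy above the separated molecules at ωB97M-V/def2-TZVP//B3LYP-D3(BJ)/def2-SVP in the gas phase. The free energy is another matter: you get a 28.4 kcal/mol barrier in free energy (harmonic, 1 atm) above the separated molecules at ωB97M-V/def2-TZVP//B3LYP-D3(BJ)/def2-SVP in the gas phase. Treat the low modes differently and you read a 28.6 kcal/mol barrier in free energy (low modes after Grimme, 1 atm) above the separated molecules at ωB97M-V/def2-TZVP//B3LYP-D3(BJ)/def2-SVP in the gas phase. The standard state of a free energy for dissolved species is a fixed reference concentration of each species, in place of a fixed reference pressure. In that state the harmonic value is a 26.5 kcal/mol barrier in free energy (harmonic, 1 M) above the separated molecules at ωB97M-V/def2-TZVP//B3LYP-D3(BJ)/def2-SVP in the gas phase.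

And from where do you count? The two partners can form a complex, and from there the optimised structures yield a 16.3 kcal/mol barrier in electronic energy above the complex of the two partners at ωB97M-V/def2-TZVP//B3LYP-D3(BJ)/def2-SVP in the gas phase. From the same zero, the free energy is a 20.4 kcal/mol barrier in free energy (harmonic, 1 atm) above the complex of the two partners at ωB97M-V/def2-TZVP//B3LYP-D3(BJ)/def2-SVP in the gas phase.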